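A: We begin at the reactant end of the path, where the bicycle is whole. The step as drawn is `C[C@]1(Cl)C[C@@H:6]2[C:1](=O)[O:5][C@H:8]1[CH:4]=[CH:2]2>>O=[C:1]=[O:5].C[C@]1(Cl)C[CH:6]=[CH:2][CH:4]=[CH:8]1`. The step drawn here, read from left to right, is a retro-Diels-Alder loss of carbon dioxide from the bicyclic adduct of a 2-pyrone and an alkene.

B: Walk me through the reactant atom by atom.

A: C6 and C8 are the two bridgeheads, each carrying one hydrogen. Three bridges of two atoms join them. One runs through C1 and O5, with C1 also bearing the carbonyl oxygen. One is the carbon-carbon double bond between C2 and C4, with C2 on C6 and C4 on C8. The third is a methylene on C6 and, on C8, the carbon that bears methyl and chlorine.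

B: So the ester sits in one bridge. Name the bonds that break.

A: Two of them, C6-C1 and C8-O5. Each joins a bridgehead to the ester bridge. Once both are cut, C1 and O5 leave with the carbonyl oxygen as carbon dioxide.

B: Tell me what remains.

A: A ring of six atoms, all carbon, with the methyl and the chlorine on their old carbon. As drawn, C6-C2 and C4-C8 rise to a double bond, while C2-C4 drops to a single bond. In the departing fragment, O5-C1 rises to a double bond.

B: Good. Fix the terms, then we trace C6-C1 and C8-O5 along the path.

A: The setting, unless another is named: electronic energy, B3LYP-D3(BJ)/def2-SVP, the gas phase, with a barrier measured from the minimum at the reactant end of the path. The bond orders are of Wiberg's kind, in the IAO basis and the charges are IAO charges.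

B: Where do C6-C1 and C8-O5 stand at the start of the stretch?

A: In the calculation, at 1% of the stretch of the path in which the bonds change, the electronic energy at B3LYP-D3(BJ)/def2-SVP in the gas phase is 8.8 kcal/mol above the minimum at the reactant end of the path, with C6-C1 at 1.52 Å (bond order 0.93), C8-O5 at 1.61 Å (0.82).

B: Where does the transition state lie?

A: The transition state comes at 51% of the stretch of the path in which the bonds change. Judged by how far the bond changes have come at the transition state, 53% on average (under 40% early, over 60% late), the transition state is central; the per cent of the stretch says where it lies on the way, which is another measure.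

B: How high is that transition state?

A: The calculation finds a barrier of 31.8 kcal/mol at B3LYP-D3(BJ)/def2-SVP in the gas phase, in electronic energy, above the minimum at the reactant end of the path. Beside it stands a barrier of 39.5 kcal/mol at ωB97M-V/def2-TZVP//B3LYP-D3(BJ)/def2-SVP in the gas phase, in electronic energy, above the minimum at the reactant end of the path.

B: Do C8-O5 and C6-C1 change together or one after the other?

A: Along the path C8-O5 changes before C6-C1. C8-O5 has made half of its change by 37% of the stretch of the path in which the bonds change, and C6-C1 has made half of its change by 61% of that stretch. At the transition state, C6-C1 is less advanced than C8-O5.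

B: Where do C6-C1 and C8-O5 stand at the close of the stretch?

A: On the computed path, at 99% of the stretch of the path in which the bonds change, the electronic energy at B3LYP-D3(BJ)/def2-SVP in the gas phase is 11.0 kcal/mol above the minimum at the reactant end of the path, with C6-C1 at 2.39 Å (bond order 0.08), C8-O5 at 2.50 Å (0.02). The path goes on beyond the point at 99% of that stretch: the energy there is still 21.6 kcal/mol above the minimum at the product end of the path. The full step has a -10.6 kcal/mol reaction energy at B3LYP-D3(BJ)/def2-SVP in the gas phase, in electronic energy, between the minima at the two ends of the path.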